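How much does the barrier of this step change when I change the level of theory?

Begin with the ring of atoms in which the bonds change, and read it off the reaction as drawn: `CC(=O)/[CH:8]=[N+:6](/C)[O-:5].CC/[CH:9]=[CH:3]/C=O>>CC[C@H:9]1[O:5][N:6](C)[C@@H:8](C(C)=O)[C@@H:3]1C=O`. At the saddle point the reacting atoms O5, N6, C8, C3 and C9 form a ring of five. As drawn, from left to right, this step is a 1,3-dipolar cycloaddition of a nitrone to an alkene. Look at what each molecule brings. In the first, C8 carries the acetyl group and a hydrogen, N6 carries a methyl group and a formal positive charge, and O5 bears a formal negative charge. In the second, C9 carries the ethyl group and C3 the formyl group. Two bonds form: C8-C3 closes one side of the ring, O5-C9 the other. C8-N6 drops to a single bond, and so does C3-C9. With formyl as the reference group, the saddle point is endo.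

The saddle point and the minima on both sides were optimised at B3LYP-D3(BJ)/def2-SVP. Two further levels are single points on those same geometries: PBE0-D3(BJ)/def2-TZVP and ωB97X-D/6-311+G(d,p). What does going to each of them do to the barrier? How high is the barrier at each one? And what is the reaction energy at each?

Unless something else is named, barriers are counted from the separated molecules and given in electronic energy, in the gas phase, at B3LYP-D3(BJ)/def2-SVP. Take the two further levels in the order just named. For the first of them, with B3LYP-D3(BJ)/def2-SVP as the reference, PBE0-D3(BJ)/def2-TZVP//B3LYP-D3(BJ)/def2-SVP gives a barrier, counted from the separated molecules, that is 2.8 kcal/mol higher, in electronic energy in the gas phase. For the second, with B3LYP-D3(BJ)/def2-SVP as the reference, ωB97X-D/6-311+G(d,p)//B3LYP-D3(BJ)/def2-SVP gives a barrier, counted from the separated molecules, that is 4.8 kcal/mol higher, in electronic energy in the gas phase.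

Now for the barriers themselves. In the calculation, keeping the structures of the saddle point and of the minima on both sides as B3LYP-D3(BJ)/def2-SVP gave them, the barrier in electronic energy above the separated molecules in the gas phase is 6.9 kcal/mol at B3LYP-D3(BJ)/def2-SVP, 9.7 kcal/mol at PBE0-D3(BJ)/def2-TZVP and 11.7 kcal/mol at ωB97X-D/6-311+G(d,p).

The last question concerns the far end of the path, the product with its five-membered ring of O5, N6, C8, C3 and C9. The calculation has a reaction energy that comes to -25.9 kcal/mol in electronic energy between the separate, relaxed molecules of the two sides at B3LYP-D3(BJ)/def2-SVP in the gas phase. Next comes a reaction energy that comes to -27.0 kcal/mol in electronic energy between the separate, relaxed molecules of the two sides at PBE0-D3(BJ)/def2-TZVP//B3LYP-D3(BJ)/def2-SVP in the gas phase. The third entry is a reaction energy that comes to -28.8 kcal/mol in electronic energy between the separate, relaxed molecules of the two sides at ωB97X-D/6-311+G(d,p)//B3LYP-D3(BJ)/def2-SVP in the gas phase.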